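Look first at what hangs on the nitrogen chain in `CC/[N:3]=[N+:4](\C)[N-:8]C(C)=O`: an ethyl group on N3, a methyl group on N4 and an acetyl group on N8. The partner is propene, `C[CH:9]=[CH2:6]`, with a methyl group on C9 and two hydrogens on C6. The second member, `CC(=O)[N-:8]/[N+:4](C)=[N:3]/C(F)(F)F`, carries a trifluoromethyl group on N3 and is otherwise the same. Drawn whole, the ethyl case is `CC/[N:3]=[N+:4](\C)[N-:8]C(C)=O.C[CH:9]=[CH2:6]>>CC[N:3]1[N:4](C)[N:8](C(C)=O)[C@@H:9](C)[CH2:6]1`. N3-C6 and N8-C9 are the new bonds, and a ring of five atoms closes. The one change sits on N3, an atom that gains a bond.

From the structures alone, the forecaster reasoned that the ethyl group would push electron density into N3 and raise the filled orbitals of the chain. The forecaster reasoned that the trifluoromethyl group would drain density from N3 and lower both the filled and the empty orbitals. Such a chain should pair better with the filled orbital of propene. It should also cost less to bend toward the transition state, the forecaster argued, on the mistaken premise that its negative charge would be less spread out; a trifluoromethyl group on N3 in fact helps to spread that charge. The forecaster expected the trifluoromethyl member to have the lower barrier and guessed a size for the gap.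

The level is ωB97M-V/def2-TZVP//B3LYP-D3(BJ)/def2-SVP in the gas phase and the energies are given in electronic energy, unless something else is named; a barrier is counted from the separated molecules. Each member's transition state is the endo one; the exo paths are not compared here. On the order of the two members, the blind forecast that the trifluoromethyl member would have the lower barrier holds: the barrier in electronic energy above the separated molecules at ωB97M-V/def2-TZVP//B3LYP-D3(BJ)/def2-SVP in the gas phase for the trifluoromethyl member, 12.8 kcal/mol, is lower than that for the ethyl member, 14.7 kcal/mol. Set side by side, the barrier in electronic energy above the separated molecules at ωB97M-V/def2-TZVP//B3LYP-D3(BJ)/def2-SVP in the gas phase of the ethyl member lies 1.9 kcal/mol above that of the trifluoromethyl member. The blind forecast of 3.0 kcal/mol for the gap by which the trifluoromethyl member would lie below the other, both barriers taken in electronic energy above the separated molecules at ωB97M-V/def2-TZVP//B3LYP-D3(BJ)/def2-SVP in the gas phase, came out 1.1 kcal/mol too large, which counts as a hit.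

Now the two transition states. The charges are IAO charges and the bond orders are of Wiberg's kind, in the IAO basis, at B3LYP-D3(BJ)/def2-SVP. The next bond to ask about is N3-C6, then N8-C9 at the other end of the chain. For these two bonds and the atoms of the second one, the two members are about the same in the share of its change in bond order that N3-C6 has made, the share of its change in bond order that N8-C9 has made, the charge on N8 and the charge on C9, all at the transition state. At the transition state of the trifluoromethyl member, N3-C6 and N8-C9 are about equally far along. Placed on the reaction path, the transition state is early in both members.

The difference shows at the two ends of N3-C6. At the nitrogen end, the charge on N3 at the transition state of the ethyl member, -0.17 e, is more positive than that at the transition state of the trifluoromethyl member, -0.23 e. At the carbon end, the charge on C6 at the transition state of the ethyl member, -0.28 e, is more negative than that at the transition state of the trifluoromethyl member, -0.25 e.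

Then comes the far side of the step, the finished ring. Here the reaction energy in electronic energy between the separate, relaxed molecules of the two sides at ωB97M-V/def2-TZVP//B3LYP-D3(BJ)/def2-SVP in the gas phase for the trifluoromethyl member, -51.9 kcal/mol, and that for the ethyl member, -51.7 kcal/mol, are about the same. One further comparison concerns the method that supplied the geometries. The barrier in electronic energy above the separated molecules at B3LYP-D3(BJ)/def2-SVP in the gas phase for the trifluoromethyl member, 5.2 kcal/mol, is lower than that for the ethyl member, 7.6 kcal/mol.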